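`O=C(C(F)(F)F)[C@H:1]1[CH:9]=[CH:8][CH2:3][C:5](=O)[O:6]1`

Two bonds have to go for this step to happen: C3-C5 breaks and C1-O6 breaks. Both belong to the six-membered lactone `O=C(C(F)(F)F)[C@H:1]1[CH:9]=[CH:8][CH2:3][C:5](=O)[O:6]1`, in which O6 links the carbonyl carbon C5 to C1, the carbon that carries the trifluoroacetyl group, and the methylene C3 sits on the other side of C5. With both bonds cut, C5 and O6 leave as carbon dioxide, `O=[C:5]=[O:6]`. What remains is a chain of four carbons. C3-C8 rises to a double bond, C9-C1 rises to a double bond, and C8-C9, the alkene of the ring, drops to a single bond, while C5-O6 rises to a double bond in the departing carbon dioxide. That gives the dienone `O=C(C(F)(F)F)/[CH:1]=[CH:9]\[CH:8]=[CH2:3]`. The whole change reads `O=C(C(F)(F)F)[C@H:1]1[CH:9]=[CH:8][CH2:3][C:5](=O)[O:6]1>>O=[C:5]=[O:6].O=C(C(F)(F)F)/[CH:1]=[CH:9]\[CH:8]=[CH2:3]`, and at the saddle point the trifluoroacetyl carbonyl group is s-cis to the forming C9-C1 double bond.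

All structures, the saddle point and the minima on both sides of it, were optimised at B3LYP-D3(BJ)/def2-SVP in the gas phase. Every other level is a single-point energy on those structures. How high is the barrier to throwing out carbon dioxide, and how far does that number depend on the level named beside it?

On conventions: what follows is electronic energy at B3LYP-D3(BJ)/def2-SVP in the gas phase wherever nothing else is named, with each barrier counted from the reactant at its lowest located minimum.

The shifts come ahead of the barriers, each counted from the level of the geometries. Staying with the same family of levels, in electronic energy in the gas phase, the change from B3LYP-D3(BJ)/def2-SVP to B3LYP/6-31G(d)//B3LYP-D3(BJ)/def2-SVP moves the barrier, counted from the reactant at its lowest located minimum, by 0.4 kcal/mol, which counts as about the same. Regarding the dispersion correction by itself, at B3LYP-D3(BJ)/def2-SVP, in electronic energy, the D3(BJ) dispersion term moves the barrier, counted from the reactant at its lowest located minimum, by 0.8 kcal/mol, which counts as about the same. With the triple-zeta basis set, in electronic energy in the gas phase, the change from B3LYP-D3(BJ)/def2-SVP to B3LYP-D3(BJ)/def2-TZVP//B3LYP-D3(BJ)/def2-SVP lowers the barrier, counted from the reactant at its lowest located minimum, by 2.1 kcal/mol. Next come the two levels of the other family. For one of them, in electronic energy in the gas phase, the change from B3LYP-D3(BJ)/def2-SVP to ωB97X-D/6-311+G(d,p)//B3LYP-D3(BJ)/def2-SVP raises the barrier, counted from the reactant at its lowest located minimum, by 5.6 kcal/mol. For its partner, in electronic energy in the gas phase, the change from B3LYP-D3(BJ)/def2-SVP to ωB97X-D/def2-TZVP//B3LYP-D3(BJ)/def2-SVP raises the barrier, counted from the reactant at its lowest located minimum, by 6.7 kcal/mol.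

Now the barriers themselves, for the chemist who wants the height of the hill and the label that goes with it: on the geometries optimised at B3LYP-D3(BJ)/def2-SVP, the saddle point's and those of the minima on both sides, the barrier in electronic energy above the reactant at its lowest located minimum in the gas phase comes to 42.5 kcal/mol at B3LYP-D3(BJ)/def2-SVP, 42.1 kcal/mol at B3LYP/6-31G(d), 43.3 kcal/mol at B3LYP/def2-SVP, 40.4 kcal/mol at B3LYP-D3(BJ)/def2-TZVP, 48.1 kcal/mol at ωB97X-D/6-311+G(d,p) and 49.2 kcal/mol at ωB97X-D/def2-TZVP.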